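The question: which bonds change in the step `CO[C:3]1=[C:2](C(F)(F)F)[CH2:5][N:7]=[N:8][CH2:1]1>>CO[C:3]([C:2](C(F)(F)F)=[CH2:5])=[CH2:1].[N:7]#[N:8]`, and how high is its barrier?

The methoxy group sits on C3 and the trifluoromethyl group on C2, and a double bond joins these two carbons. Each of them has a methylene neighbour in the ring: C1 stands next to C3, and C5 stands next to C2. Neither methylene carbon carries a substituent. C1 is bonded to N8, C5 is bonded to N7, and a double bond joins N7 and N8. The reactant is therefore a six-membered ring, read round as C1, C3, C2, C5, N7, N8, with the two nitrogens bonded to each other and flanked by the methylene carbons.

The right-hand side holds two molecules, `[CH2:1]=[C:3](OC)[C:2](=[CH2:5])C(F)(F)F` and `[N:7]#[N:8]`, and no ring. Both carbon-nitrogen bonds must therefore go: C5-N7 breaks and C1-N8 breaks. Each pair of atoms bonded in the products is already bonded in the reactant, so the remaining changes are changes of bond order. In the nitrogen pair, N8-N7 rises to a triple bond. Along the carbon chain, C5-C2 rises to a double bond, C3-C1 rises to a double bond, and C2-C3 drops to a single bond. The reactant holds two multiple bonds as drawn, and the products hold three. The four carbons stay in one chain, C5, C2, C3, C1, and form a diene with the former methylene carbons at its two ends. The methoxy group stays on C3 and the trifluoromethyl group stays on C2.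

Energies are electronic, at B3LYP-D3(BJ)/def2-SVP; the barrier is counted from the minimum at the reactant end of the path; each number in a solvent rests on single points at the gas-phase geometries and is set against the gas phase; 0.5 kcal/mol or less counts as about the same. The calculation finds a barrier of 8.9 kcal/mol in the gas phase for this step. For acetonitrile, the conductor-like model raises the barrier by 2.2 kcal/mol; SMD raises it by 3.0 kcal/mol. For toluene, the conductor-like model raises the barrier by 1.2 kcal/mol; SMD raises it by 1.7 kcal/mol. Of the two solvents in the conductor-like model, acetonitrile gives the higher barrier, by 1.0 kcal/mol. Charges are IAO charges. The labelled atoms are, as drawn, the ring carbons C1, C2, C3 and C5 and the ring nitrogens N7 and N8; at them C5-N7 and C1-N8 break, C5-C2 and C3-C1 rise to double bonds, C2-C3 drops to a single bond and N8-N7 rises to a triple bond. Signs aside, the labelled atoms bear about as much charge at the transition state as at the reactant end of the path. In every 100 steps computed alike whose labelled atoms bear about as much charge, signs aside, at the transition state, acetonitrile in the conductor-like model lowers the barrier in 51, raises it in 16 and leaves it about the same in 33: this step belongs to the 16 with the higher barrier; in SMD acetonitrile raises this step's barrier.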